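Which bonds change, and between which atoms, in `[Cl:4][C:9][Cl:5].COC(OC)[C:2]#[C:6]c1ccccc1>>COC(OC)[C:2]1=[C:6](c2ccccc2)[C@:9]1([Cl:4])[Cl:5]`, and how high is the barrier of this step?

The step drawn here, read from left to right, is an addition of a singlet carbene to an alkyne (a cyclopropene forms).

Two bonds have to be made, C9-C2 and C9-C6, and the structures show none that has to be broken. Both new bonds start from C9, the carbene carbon. The C2-C6 triple bond of the alkyne drops to a double bond. The Cl4-C9 and C9-Cl5 bonds are drawn as single bonds on both sides of the arrow, and both chlorines stay on C9.

The carbene `[Cl:4][C:9][Cl:5]` consists of three atoms: C9 with Cl4 and Cl5 attached, and no further substituent on C9. The alkyne `COC(OC)[C:2]#[C:6]c1ccccc1` has two different ends, and neither alkyne carbon bears a hydrogen. C2 carries an acetal carbon, which holds one hydrogen and two methoxy groups. C6 carries a phenyl ring directly. Each alkyne carbon therefore has two neighbours in the reactant: the other alkyne carbon and its own substituent. The phenyl ring, the acetal carbon and the two methoxy groups are drawn unchanged on both sides of the arrow.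

What is new in the product is a three-membered ring of C2, C6 and C9. C2 and C6 each now have three neighbours, and C9 bears two chlorines and two ring bonds.

Barriers from the complex of the two partners, in electronic energy, in the gas phase, on geometries optimised at B3LYP-D3(BJ)/def2-SVP.

A complex of the two molecules lies 7.5 kcal/mol below them at B3LYP-D3(BJ)/def2-SVP, and the saddle point 4.4 kcal/mol below them: counted from the separated molecules the barrier would be negative, so the barriers here count from the complex.

Keep basis-set superposition in mind: with a double-zeta basis, partners that sit close use each other's basis functions, so the complex and the saddle point both come out a few kcal/mol too low relative to the separated molecules.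

Between B3LYP-D3(BJ)/def2-SVP and B3LYP-D3(BJ)/def2-TZVP this step's barrier moves by +0.3 kcal/mol: from 3.1 kcal/mol to 3.4 kcal/mol.

Eight of ten of the 111 steps of its class computed alike show a move between 0.0 kcal/mol and +1.1 kcal/mol, with a median of +0.6 kcal/mol: this step lies inside that span.

The barrier at B3LYP-D3(BJ)/def2-SVP with the class's median added came within 0.6 kcal/mol of the barrier at B3LYP-D3(BJ)/def2-TZVP in eight of ten or more of these steps: allow for as much on a next step of the class.

For this step too the sum came within the allowance: 3.7 kcal/mol, 0.3 kcal/mol from its barrier at B3LYP-D3(BJ)/def2-TZVP; taken as it is, the barrier at B3LYP-D3(BJ)/def2-SVP misses that at B3LYP-D3(BJ)/def2-TZVP by 0.3 kcal/mol; this step is itself among the 111 steps counted.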